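A: Start with the reactant as drawn, `C[C:2](=O)/[N+:1]([O-:9])=[N:7]\O`. C2 is an acetyl carbon: it carries a methyl group, a doubly bonded oxygen, and N1. N1 bears the formal positive charge and holds three neighbours, namely C2, the negatively charged O9, and N7 through a double bond. N7 carries a hydroxyl group.

B: And the product?

A: `C[C:2](=O)[O:9]/[N:1]=[N:7]/O`. The acetyl group now sits on O9, and O9 links it to N1. The formal charges on N1 and O9 are gone. N7 keeps its hydroxyl group.

B: Then the list of drawn changes is brief. C2-O9 forms and C2-N1 breaks. The acetyl carbon moves from nitrogen to the oxygen next door.

A: Yes, and the three reacting atoms, C2, N1 and O9, make a ring of three atoms at the transition state. O9 stays attached to N1 throughout, so C2 swings across one bond.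

B: Then I have three questions. Where on the path does the transition state lie? How high is it? And does C2 let go of N1 while it takes hold of O9, or is one event finished when the other starts?

A: Two conventions are needed for that. On the bonding measures, charges are IAO charges and bond orders are Wiberg bond orders in the IAO basis. On energies, unless something else is named, an energy here is an electronic energy at B3LYP-D3(BJ)/def2-SVP in the gas phase, and a barrier is counted from the minimum at the reactant end of the path.

B: Begin at the reactant end. What I want to see there is the distance from C2 to O9 across the angle at N1, and the state of the bond that C2 still has to nitrogen.

A: The calculation gives a point for exactly that: at 1% of the stretch of the path in which the bonds change the electronic energy at B3LYP-D3(BJ)/def2-SVP in the gas phase is 11.3 kcal/mol above the minimum at the reactant end of the path, with C2-O9 at 2.14 Å (bond order 0.13), C2-N1 at 1.58 Å (0.72).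

B: Next the top. Where is it, and what does it cost?

A: According to the calculation, the transition state lies at 26% of the stretch of the path in which the bonds change. The climb to it comes out as a 22.3 kcal/mol barrier in electronic energy above the minimum at the reactant end of the path at B3LYP-D3(BJ)/def2-SVP in the gas phase.

B: Does a second functional on the same geometries give another figure?

A: The calculation gives a 20.3 kcal/mol barrier in electronic energy above the minimum at the reactant end of the path at ωB97M-V/def2-TZVP//B3LYP-D3(BJ)/def2-SVP in the gas phase.

B: Now move past the top. The thing to check is which of its two partners C2 belongs to in the middle of the stretch, nitrogen or oxygen. Both lengths and both bond orders, please.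

A: The calculation places a point there: at 50% of the stretch of the path in which the bonds change the electronic energy at B3LYP-D3(BJ)/def2-SVP in the gas phase is 8.1 kcal/mol above the minimum at the reactant end of the path, with C2-O9 at 1.52 Å (bond order 0.74), C2-N1 at 1.95 Å (0.11).

B: The reader can set that beside the point at the reactant end. My last question is still open. Is this one hand-over, or a departure and then an arrival?

A: The course of each bond can be located by its midpoint. The calculation finds that C2-N1 is half changed at 30% of the stretch of the path in which the bonds change, and that C2-O9 is half changed at 34% of that stretch.

B: And the verdict on the sequence?

A: The calculation finds that along the path C2-N1 and C2-O9 change together.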